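Notes to self, the step in question: `CN(C)C(=O)c1ccc[c:2]([N:3]=[N+:9]=[N-:1])[n:6]1>>CN(C)C(=O)c1ccc[c:2]2[n:3][n:9][n:1][n:6]12`.

The forecaster thought that the lone pair on the ring nitrogen N6 would attack the terminal azide nitrogen N1. The forecaster reasoned that N6 would be a mediocre nucleophile because it already belongs to the pyridine ring. It judged N1 a mediocre electrophile too. The forecaster then turned to the dimethylamide group on the carbon next to N6. It reasoned that this group would pull electron density out of the pyridine ring. The forecaster argued that the ring nitrogen would therefore attack less readily. It concluded that a plain azidopyridine should have the lower barrier of the two. The forecaster concluded with a single figure for the barrier of this molecule.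

The forecaster expected the new bond to be partly formed at the transition state. It reasoned that the distance should be well short of a van der Waals contact but much longer than in the finished ring. The forecaster assumed a fairly symmetric energy profile with a small net energy change. It concluded that the transition state should sit centrally.

Back to the drawing. The azide hangs on C2 through N3, with N9 in the middle and N1 at the end. The right-hand structure has a five-membered ring fused to the six-membered ring of the pyridine. N6-N1 is the one new bond, and no bond breaks.

The step drawn here, read from left to right, is an azide-tetrazole ring closure.

Energies next. The level is PBE0-D3(BJ)/def2-TZVP//B3LYP-D3(BJ)/def2-SVP in the gas phase and the energies are given in electronic energy, unless something else is named; a barrier is counted from the minimum at the reactant end of the path. The path runs in one stage. For the climb, the calculation gives a barrier of 20.0 kcal/mol in electronic energy above the minimum at the reactant end of the path at PBE0-D3(BJ)/def2-TZVP//B3LYP-D3(BJ)/def2-SVP in the gas phase. The blind forecast of 27.0 kcal/mol for the barrier in electronic energy above the minimum at the reactant end of the path at PBE0-D3(BJ)/def2-TZVP//B3LYP-D3(BJ)/def2-SVP in the gas phase came out 7.0 kcal/mol too high. Over the step as a whole, the computed value is a -3.2 kcal/mol reaction energy in electronic energy between the minima at the two ends of the path at PBE0-D3(BJ)/def2-TZVP//B3LYP-D3(BJ)/def2-SVP in the gas phase.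

Now the geometry of the new bond. The path finishes with N6-N1 at 1.36 Å at the product end of the path. Back at the transition state, the optimised structure has N6-N1 at 1.97 Å at the transition state. The forecast of 1.95 Å for N6-N1 came out 0.02 Å too short, which counts as a hit.

Now the electrons, starting with the two atoms that meet. The charges are IAO charges and the bond orders are of Wiberg's kind, in the IAO basis, at B3LYP-D3(BJ)/def2-SVP. The ring nitrogen carries -0.32 e on N6 at the reactant end of the path and -0.18 e on N6 at the transition state. Its partner carries -0.14 e on N1 at the reactant end of the path and -0.09 e on N1 at the transition state.

Then the orders of three of the bonds. The calculation has an N6-N1 bond order of 0.46, with a C2-N3 bond order of 1.18 and an N9-N1 bond order of 2.07. N6-N1 stands at 38% of its change in bond order. The blind forecast that the transition state would be central does not hold: the transition state is early.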